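`C/[CH:8]=[CH:3]\CC#N.Fc1c(F)c(F)c([C:5](=[O:4])[O:9][OH:10])c(F)c1F>>C[C@H:8]1[C@@H:3](CC#N)[O:10]1.Fc1c(F)c(F)c([C:5]([OH:4])=[O:9])c(F)c1F`

`C/[CH:8]=[CH:3]\CO.Fc1c(F)c(F)c([C:5](=[O:4])[O:9][OH:10])c(F)c1F>>C[C@@H:8]1[C@H:3](CO)[O:10]1.Fc1c(F)c(F)c([C:5]([OH:4])=[O:9])c(F)c1F`

Read from left to right, both reactions drawn here are of one class: each is an epoxidation of an alkene by a peracid (the Prilezhaev reaction).

In both the cyanomethyl member and the hydroxymethyl member the oxidant is the same molecule, pentafluoroperbenzoic acid: a benzene ring with five fluorine atoms that bears the peroxy acid group. In that group C5 carries the carbonyl oxygen O4 and the peroxide oxygen O9, O9 is bonded to O10, and O10 carries H10. Each alkene has the double bond C8-C3, with a methyl group on C8. The bond changes are identical in the two members. O10 passes to the alkene, where C8-O10 and C3-O10 form, and C8-C3 drops to a single bond. O10-O9 breaks. O10-H10 also breaks, and H10 passes to the carbonyl oxygen, where H10-O4 forms. Within the acid, C5-O4 drops to a single bond and O9-C5 rises to a double bond.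

The one group that is changed stands on C3, an atom of the double bond that receives a new bond to oxygen. In the cyanomethyl member it is a methylene carrying a cyano group, and the alkene is a nitrile. In the hydroxymethyl member it is a methylene carrying a hydroxyl group, and the alkene is an allylic alcohol. The methylene carbon is bonded directly to C3 and takes part in no bond change; the cyano or hydroxyl group lies one bond beyond it.

Each reaction gives two products. One is an epoxide, a three-membered ring of two carbons and one oxygen, with the methyl group on one ring carbon and the varied group on the other. The other is pentafluorobenzoic acid.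

No structure is optimised anew for either level: the geometries are those of B3LYP-D3(BJ)/def2-SVP; the barriers are given in electronic energy, in the gas phase; two barriers that lie 1.0 kcal/mol or less apart count as too close to call; either member's barrier starts from the separated molecules.

For the cyanomethyl member the barrier at B3LYP-D3(BJ)/def2-SVP is 8.8 kcal/mol, for the hydroxymethyl member it is 3.4 kcal/mol; between the two lies a gap of 5.4 kcal/mol, the hydroxymethyl member being the lower.

At B3LYP-D3(BJ)/def2-TZVP the calculation gives 9.9 kcal/mol for the cyanomethyl member and 5.3 kcal/mol for the hydroxymethyl member: the two lie 4.6 kcal/mol apart, and the hydroxymethyl member has the lower barrier.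

With the change of level the cyanomethyl member's barrier moves by +1.1 kcal/mol and the hydroxymethyl member's by +1.9 kcal/mol; with its sign, as the hydroxymethyl member's barrier less the cyanomethyl member's, the gap reads -5.4 kcal/mol and then -4.6 kcal/mol: a move of 0.8 kcal/mol.

With 551 pairs of 404 reactions of this class counted, a barrier's move has a median size of 1.8 kcal/mol, a gap's move one of 0.5 kcal/mol, and eight of ten gaps move by no more than 1.0 kcal/mol; among the 390 pairs with a called gap at B3LYP-D3(BJ)/def2-SVP the order is the same at B3LYP-D3(BJ)/def2-TZVP for 355, the other way round for none and too close to call for 35; this pair is one of those counted.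

As for a further pair of this class, the estimate of the gap at B3LYP-D3(BJ)/def2-TZVP is the gap at B3LYP-D3(BJ)/def2-SVP, to within 1.0 kcal/mol in eight cases of ten; against a gap's 0.5 kcal/mol, a barrier's own median move is 1.8 kcal/mol: twice as much or more; none of these numbers says how accurate either level is.

This pair's own move of the gap, 0.8 kcal/mol, lies within the 1.0 kcal/mol that covers eight cases of ten; and the order stands: the lower barrier is the hydroxymethyl member's at B3LYP-D3(BJ)/def2-SVP and at B3LYP-D3(BJ)/def2-TZVP.

How often such an estimate holds was counted on some computed cases of the class; for further cases it may hold less often.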